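In `COC[C@H:7]1[CH:2]=[CH:9][CH2:5][C:3](=O)[O:4]1>>COC/[CH:7]=[CH:2]/[CH:9]=[CH2:5].O=[C:3]=[O:4]`, the bonds that have to break are C5-C3 and C7-O4. As drawn, from left to right, this step is a retro-hetero-Diels-Alder loss of carbon dioxide from a 3,6-dihydro-2-pyranone to a diene.

The starting material `COC[C@H:7]1[CH:2]=[CH:9][CH2:5][C:3](=O)[O:4]1` is a cyclic ester with a six-membered ring. Reading round the ring from the ring oxygen, the atoms are O4, C3, C5, C9, C2 and C7, and C7 closes back onto O4. C3 is the carbonyl carbon: it carries the oxygen outside the ring and is singly bonded to O4 and to C5. C5 is a methylene with two hydrogens, and it stands between the carbonyl carbon and the alkene. C9 and C2 are the two alkene carbons, each with one hydrogen. C7 is the one stereocentre of the ring: it bears a hydrogen and a methoxymethyl side chain, besides its bonds to O4 and C2. The side chain takes no part in the bond changes.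

Two bonds break, C5-C3 and C7-O4, so the ring opens at two places and one molecule gives two. C3 leaves with both of its oxygens, and O4-C3 rises to a double bond. On the carbon chain, C5-C9 rises to a double bond, C2-C7 rises to a double bond, and C9-C2 drops to a single bond. The products are carbon dioxide `O=C=O` and the open-chain diene `[CH2:5]=[CH:9]/[CH:2]=[CH:7]/COC`, where C5 is now a terminal methylene and C7 is no longer a stereocentre, with its new double bond drawn E.

Both barriers are electronic energies in the gas phase, counted from the reactant at its lowest located minimum, on geometries from B3LYP-D3(BJ)/def2-SVP. This step's barrier is 43.0 kcal/mol at M06-2X/def2-TZVP and 42.1 kcal/mol at ωB97M-V/def2-TZVP: it moves by -0.9 kcal/mol. Over 476 steps of the class, computed alike, that change has a median of -1.4 kcal/mol; its middle eight tenths run from -1.8 kcal/mol to -0.9 kcal/mol: this step lies at the upper edge of that span. Add the class's median to a barrier at M06-2X/def2-TZVP: in eight of ten or more of these steps the sum lay within 0.5 kcal/mol of the barrier at ωB97M-V/def2-TZVP; on a next step of the class allow for as much. For this step the sum is 41.6 kcal/mol and the barrier at ωB97M-V/def2-TZVP 42.1 kcal/mol: 0.5 kcal/mol apart, within the allowance.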